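The reactant `C[C:1](C)([OH:6])[C:7](=O)[O:5]N` carries its two reacting carbons side by side. C1 is a tertiary carbon that bears two methyl groups and the hydroxyl oxygen O6. Its neighbour C7 is a carbonyl carbon, bonded to the aminooxy oxygen O5. In the product `C[C:1](C)([O:5]N)[C:7](=O)[OH:6]` the two oxygen substituents have changed places: O5, with its amino group, sits on C1, and O6 is the hydroxyl oxygen of a carboxylic acid on C7. Reading the two drawings against each other, C1-O6 breaks and C7-O5 breaks, while C1-O5 forms and C7-O6 forms. The four reacting atoms C1, O6, C7 and O5 make up a ring of four atoms at the saddle point.

What would one anticipate from the drawings alone? The forecaster reasoned that a four-centre array with both oxygens bridging the two carbons should find nothing in the molecule or in the medium to stabilise it. It reasoned that the barrier should therefore exceed those of ordinary rearrangements of single bonds, but that it should stay under the cost of outright homolysis since the new bonds would be partly made. The forecaster pictured the carbonyl carbon as an electrophile and the neighbouring hydroxyl oxygen as an internal nucleophile, so that C7-O6 would be advanced at the saddle point. The forecaster thought that the two methyl groups would support positive character at C1 as C1-O6 stretched, which should make the departure of O6 tolerable. From this the forecaster concluded that the making of C7-O6 should be further along than the breaking of C1-O6.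

The geometry of the saddle point comes next. For the two breaking bonds the calculation gives this: C1-O6 at the transition state, 2.18 Å, is longer than C7-O5, 1.48 Å. For the two forming bonds: C7-O6 at the transition state, 1.51 Å, is shorter than C1-O5, 2.32 Å. On the breaking bond at C1: the blind forecast of 1.95 Å for C1-O6 at the transition state came out 0.23 Å too short. On the forming bond at C7: the forecast of 1.75 Å for C7-O6 came out 0.24 Å too long.

Distances alone do not say what share of its change each bond has made. A convention is needed for that: by bond order is meant the Wiberg bond order in the IAO basis, by charge the IAO charge, at B3LYP-D3(BJ)/def2-SVP on the data set's geometries. At the tertiary carbon the calculation gives a C1-O6 bond order of 0.24 at the transition state and a C1-O5 bond order of 0.11. At the carbonyl carbon it gives a C7-O5 bond order of 0.79 and a C7-O6 bond order of 0.73. Expressed as shares, C1-O6 has made 76% of its change in bond order, and C7-O6 has made 65% of its change in bond order. For the other pair, C7-O5 has made 29% of its change in bond order, and C1-O5 has made 11% of its change in bond order. Two comparisons are firm in the calculation: at the transition state, C1-O6 is further along than C1-O5, and at the transition state, C7-O6 is further along than C7-O5. On the pair of bonds to O6: the blind forecast that C7-O6 would be further along than C1-O6 at the transition state has the numbers leaning against it: the shares of change in bond order put C1-O6 ahead, though not by enough on every measure for a firm call. As for the position of the saddle point between the two sides, on average the four forming and breaking bonds stand at 45% of their change in bond order at the transition state, and this is a central transition state.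

Where does the charge sit in this arrangement? The calculation gives C1 with a charge of 0.27 e at the transition state and O6 with a charge of -0.55 e. What these values establish is the distribution at the saddle point only.

How high, then, is the barrier? A convention for the energies must be stated: unless something else is named, an energy here is an electronic energy at B3LYP-D3/TZVP in the gas phase, and a barrier is counted from the reactant as the data set optimised it on its own. The RGD1 data set gives the energies, at B3LYP-D3/TZVP; ours, on the set's geometries, are the bond orders and charges, at B3LYP-D3(BJ)/def2-SVP; the set assigned the saddle point to this reaction with a trained classifier, and it reports no path followed from it at a DFT level. The data set lists this step in the opposite direction: the side told here as the reactant is the one that it lists as the product, and the barrier told here is counted from the data set's own energies of the saddle point and of that side. For the exchange of the two oxygens the calculation gives a barrier in electronic energy at B3LYP-D3/TZVP in the gas phase (above the reactant as the data set optimised it on its own) that comes to 65.0 kcal/mol. On this height: the blind forecast of 55.0 kcal/mol for the barrier in electronic energy at B3LYP-D3/TZVP in the gas phase (above the reactant as the data set optimised it on its own) came out 10.0 kcal/mol too low. The two sides are compared by a -2.1 kcal/mol reaction energy in electronic energy at B3LYP-D3/TZVP in the gas phase (between the molecules of the two sides, each as the data set optimised it on its own). For the way back the calculation gives a reverse barrier in electronic energy at B3LYP-D3/TZVP in the gas phase (above the product as the data set optimised it on its own) that comes to 67.1 kcal/mol.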